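Start with the drawing: `O(C)c1c(c(Cc2ccccc2)c(N(C[CH:6]=[CH2:9])C(=O)CSC(=S)N2CCN(C(=O)OC(C)(C)C)CC2)[c:2]c1OC)OC>>C(c1ccccc1)c1c(OC)c(c(OC)[c:2]2[CH2:9][CH:6]CN(c21)C(=O)CSC(=S)N1CCN(CC1)C(OC(C)(C)C)=O)OC`. In the reactant, C2 is a ring carbon that bears no substituent and carries the open valence. One neighbour of C2 bears a methoxy group, and the other bears the amide nitrogen. The next ring carbon around from the nitrogen carries a benzyl group. The nitrogen also holds the allyl group, whose double bond joins the inner carbon C6 to the terminal methylene C9. Its acyl arm runs off to the piperazine end of the molecule. Two changes are needed: C9-C2 forms, and C9-C6 turns into a single bond. In the product, the open valence sits on C6. As drawn, the step is an attack of an aryl radical on an allyl group that closes a six-membered ring.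

The forecaster judged aryl radicals to be very reactive. It expected a small intrinsic barrier, since trading a pi bond for a carbon-carbon sigma bond should release much energy. It expected attack at the unsubstituted C9 to be easy. The forecaster thought the short tether would hinder the approach of the radical orbital to C9. It reasoned that the allyl arm would have to swing over toward C2, and that the lost rotational freedom should add to the free energy. The forecaster expected an early transition state, so the forming bond should be long.

Now the transition state, which has C9-C2 at 2.35 Å at the saddle point and a C9-C6 distance of 1.35 Å in the transition state. The forecast of 2.30 Å for C9-C2 is 0.05 Å shorter than the calculated value. The reactant shows C9-C6 at 1.32 Å at the reactant end of the path. The product shows C9-C6 measuring 1.49 Å at the end of the path, with C9-C2 measuring 1.51 Å at the product end of the path.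

How high is the climb? Barriers count from the reactant-side minimum, in gas-phase free energy (1 atm, 298 K, Grimme's treatment of low modes). Both energies and geometries rest on OrbMol v2, a neural network potential. For this closure the computation finds a barrier that comes to 4.7 kcal/mol. The blind guess of 9.0 kcal/mol for the barrier lies 4.3 kcal/mol over the calculated value. For the step as a whole, the computed figure is a -39.6 kcal/mol reaction energy between the path's two minima. One starting conformer stands behind the barrier. The potential aims to copy ωB97M-V with def2-TZVPD.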